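Let us start with what the forecaster could see: the two drawn molecules, the list of bonds that change, the level and the medium. What it could not see is any number of the calculation. On the board we have `Br[C:7]([CH:4]=[CH2:6])=[CH2:3].CN(C)C(=O)[CH:8]=[CH2:1]>>CN(C)C(=O)[C@H:8]1[CH2:3][C:7](Br)=[CH:4][CH2:6][CH2:1]1`, and partner A is `[CH2:6]=[CH:4][C:7](=[CH2:3])Br`, which bears C3, C4, C6 and C7, and partner B is `[CH2:1]=[CH:8]C(=O)N(C)C`, which bears C1 and C8. Reading the drawing, C6-C1 forms and C3-C8 forms, so a six-membered ring closes. C6-C4 drops to a single bond, C7-C3 drops to a single bond, C1-C8 drops to a single bond, and C4-C7 rises to a double bond. The bromine stands on C7, next to C3, and the dimethylamide group stands on C8.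

Now the forecast. The forecaster reasoned that the amide carbonyl pulls electron density out of the alkene of the amide partner. It thought that a dimethylamide does this more gently than an ester or an aldehyde, so the barrier should not be as low as with stronger groups. To the forecaster the bromine was a weak perturbation of the diene. The forecaster judged the orientation that joins C8 to C3 to be the one less helped by the orbital coefficients, so the barrier should sit somewhat above that of the other orientation. For the geometry, the forecaster argued that polarization puts the larger coefficient on C1 and that C8 is less accessible. The bond C6-C1 was therefore expected to be the tighter of the two at the saddle point. The forecaster concluded that the transition state would be central, since both partial bonds should still be long there.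

We turn to the optimised saddle point, where the reacting atoms form a ring of six atoms in an endo arrangement, with the amide carbonyl s-cis to the reacting double bond beside it. For the methylene carbon of partner B we find C6-C1 measuring 2.12 Å at the transition state. The forecast of 2.15 Å for C6-C1 is 0.03 Å longer than the calculated value and counts as a hit. For the carbon that carries the dimethylamide group we find C3-C8 measuring 2.42 Å. On that second contact, the forecast of 2.35 Å for C3-C8 is 0.07 Å shorter than the calculated value and counts as a hit.

Next we ask how high the saddle point lies. One convention before any energy goes on the board: the level is ωB97M-V/def2-TZVP//B3LYP-D3(BJ)/def2-SVP in the gas phase and the energies are given in electronic energy, unless something else is named; a barrier is counted from the separated molecules. The climb comes out as a 16.1 kcal/mol barrier in electronic energy above the separated molecules at ωB97M-V/def2-TZVP//B3LYP-D3(BJ)/def2-SVP in the gas phase. For this height, the blind forecast of 20.5 kcal/mol for the barrier in electronic energy above the separated molecules at ωB97M-V/def2-TZVP//B3LYP-D3(BJ)/def2-SVP in the gas phase lies 4.4 kcal/mol over the calculated value.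

What remains is where along the path this saddle point stands, and for that we need bond orders. A word on definitions: the charges are IAO charges and the bond orders are of Wiberg's kind, in the IAO basis, at B3LYP-D3(BJ)/def2-SVP. In these terms, C6-C1 has made 42% of its change in bond order at the transition state, and C3-C8 has made 28% of its change in bond order. Over the pair, the two forming bonds have made 35% of their change in bond order on average. As to the position, the blind forecast that the transition state would be central does not hold: the saddle point is early.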